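Step as drawn: `[CH:1]#[N+:5][NH-:3].C=CC[CH:2]=[CH2:9]>>C=CC[C@@H:2]1[NH:3][N:5]=[CH:1][CH2:9]1`. Reading the groups off the left side: the carbon end of `[CH:1]#[N+:5][NH-:3]`, C1, carries one hydrogen, and the nitrogen end, N3, carries one hydrogen as well. The middle atom, N5, has the formal plus charge and N3 the formal minus charge. Neither end of this three-atom chain has any group on it beyond that hydrogen. On `C=CC[CH:2]=[CH2:9]` the reacting double bond is C9-C2. C9 is a plain methylene end with two hydrogens. C2 has one hydrogen and an allyl group, attached through that group's methylene carbon. The double bond of the allyl group carries no labels; it goes through the step untouched and comes out drawn as it went in. The two carbons of the reacting alkene are therefore different: one bears a substituent and the other bears none.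

The step drawn here, read from left to right, is a 1,3-dipolar cycloaddition of a nitrile imine to an alkene.

So `[CH:1]#[N+:5][NH-:3]` is the nitrile imine, and `C=CC[CH:2]=[CH2:9]` is the alkene, with a second double bond held out of the way on its allyl group. Two bonds form. The new bond C1-C9 joins the carbon end of the nitrile imine to the methylene end of the alkene. The new bond N3-C2 joins the nitrogen end to the alkene carbon that bears the allyl group. C1-N5 goes from a triple bond as drawn to a double bond, and C9-C2 drops to a single bond. Nothing is drawn as breaking outright. The link between N5 and N3 is drawn as a single line on both sides. The formal charges of the left side are gone on the right, where everything is drawn neutral.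

The product `C=CC[C@H:2]1[CH2:9][CH:1]=[N:5][NH:3]1` is a ring of five atoms with two adjacent nitrogens. Walking round it by labels gives C2, N3, N5, C1, C9 and back to C2. N3 keeps its hydrogen and is now bonded to C2. C1 keeps its hydrogen and stands double-bonded to N5. C9 is a ring methylene between C1 and C2. C2 holds the allyl group, sits next to N3 in the ring, and is the one stereocentre drawn. At the saddle point the reacting atoms form a ring of five atoms: C1, C9, C2, N3 and N5.

Counted from the complex of the two partners, the energies are electronic, at B3LYP-D3(BJ)/def2-SVP in the gas phase; how far a bond has come is measured by the share made of its change in Wiberg bond order from end to end of the path. The step has a barrier of 8.1 kcal/mol and a reaction energy of -61.4 kcal/mol. The saddle point in numbers: C1-C9 2.31 Å (bond order 0.27) and N3-C2 2.46 Å (bond order 0.21). The 273 steps of its class, computed alike, have a median of 23% for how far the two forming bonds have come at the saddle point, and eight of ten lie between 19% and 26%; here it is 24% on the mean: this step lies inside that span. Cut in two at their median reaction energy, -56.0 kcal/mol, these steps part so: the more downhill half has its saddle points at a median of 22%, the other half at 25%: in this class the bonds have come less far at the saddle points of the more downhill steps; this step is of the more downhill half. Beside two other classes computed alike, from the most downhill on, each with its median reaction energy and the median of how far the bonds have come at its saddle points: this step's class, 273 steps: -56.0 kcal/mol, 23%; a transfer of two hydrogens from an amine borane to a carbonyl group, 97 steps: -15.3 kcal/mol, 38%; a Nazarov cyclisation, 34 steps: -2.8 kcal/mol, 45%. Eight of ten or more of the steps of this step's class keep within 4 points of its median; allow for as much on a next step of the class; less far the more downhill that next step is.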